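Note to self: start with the frontier orbitals. Partner A is `C[C:6]#[N+:4][S-:3]`, which bears S3, N4 and C6, and partner B is `[O:7]=[C:8]1CCOCC1`, which bears O7 and C8. The calculation places the HOMO of partner A at -5.7 eV at B3LYP-D3(BJ)/def2-SVP and the LUMO of partner A at -0.2 eV at B3LYP-D3(BJ)/def2-SVP. Beside those sit the HOMO of partner B at -6.8 eV at B3LYP-D3(BJ)/def2-SVP and the LUMO of partner B at -0.7 eV at B3LYP-D3(BJ)/def2-SVP. The occupied orbital of one molecule can pair with the empty orbital of the other in two ways, so which pairing has the narrower gap? The gap from the HOMO of partner A to the LUMO of partner B at B3LYP-D3(BJ)/def2-SVP, 5.0 eV, is smaller than the gap from the HOMO of partner B to the LUMO of partner A at B3LYP-D3(BJ)/def2-SVP, 6.6 eV.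

Now the drawing: `C[C:6]#[N+:4][S-:3].C1C[C:8](=[O:7])CCO1>>C[C:6]1=[N:4][S:3][O:7][C:8]12CCOCC2`. The step drawn here, read from left to right, is a 1,3-dipolar cycloaddition of a nitrile sulfide to a carbonyl group. This way round is one of two ways in which these two partners could add; calculation alone does not settle which way such partners take in an experiment.

Go through the left side atom by atom. In partner A a methyl group sits on C6, C6 is triply bonded to N4, and N4 carries S3 at the end of the chain. N4 is drawn with a formal plus charge and S3 with a formal minus charge. Partner B is a six-membered ring holding one ring oxygen, with C8 as the carbonyl carbon, double-bonded to O7 and flanked by two methylene groups. Two bonds form, C6-C8 and S3-O7, and no bond is drawn as breaking. C6-N4 is drawn triple on the left and double on the right. C8-O7 is drawn double on the left and single on the right. In the drawn product a five-membered ring and the six-membered ring share one carbon.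

Open questions: how long are the new bonds at the saddle point, how far has each come, where does that point lie between the two ends, and how high is it?

The optimised structure has C6-C8 at 1.99 Å and S3-O7 at 2.46 Å at the transition state. At the other end of the path come C6-C8 measuring 1.54 Å at the product end of the path and S3-O7 measuring 1.72 Å. Next question: how far has each bond come? Bond orders are Wiberg bond orders in the IAO basis, at B3LYP-D3(BJ)/def2-SVP. The new bonds carry a C6-C8 bond order of 0.43 at the transition state and an S3-O7 bond order of 0.26. The two drawn multiple bonds carry a C6-N4 bond order of 2.03 and a C8-O7 bond order of 1.49. C6-C8 has covered 45% of the way to its product bond order, and S3-O7 has covered 31% of the way to its product bond order.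

Where between the two ends does that put the structure? The saddle point is early, and along the path the bonds change in one stage.

How high is it? Unless the sentence names something else, read every energy as electronic energy at ωB97M-V/def2-TZVP on geometries from B3LYP-D3(BJ)/def2-SVP in the gas phase and every barrier as measured from the separated molecules. The climb comes out as a barrier of 22.0 kcal/mol in electronic energy above the separated molecules at ωB97M-V/def2-TZVP//B3LYP-D3(BJ)/def2-SVP in the gas phase.

What does it cost to bend each partner into shape? The electronic distortion energy of partner B at B3LYP-D3(BJ)/def2-SVP in the gas phase, 15.0 kcal/mol, is smaller than that of partner A, 21.3 kcal/mol. Against those costs stands an electronic interaction energy of -19.0 kcal/mol between the two distorted partners at the transition state at B3LYP-D3(BJ)/def2-SVP in the gas phase.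

Where does the step end? It closes with a reaction energy of -24.4 kcal/mol in electronic energy between the separate, relaxed molecules of the two sides at ωB97M-V/def2-TZVP//B3LYP-D3(BJ)/def2-SVP in the gas phase.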